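Here is today's case, so look at it with me: `c1c(cc(cc1)OC)CNc1nc(nc2n(cnc21)[C@@H]1[C@H:3](O)[C@H:8]([C@@H](c2ccon2)O1)[O:1][C:6](C)=[O:5])Cl>>c1c(CNc2c3c(nc(n2)Cl)n([C@H]2O[C@H](c4nocc4)[CH:8]=[C:3]2O)cn3)cc(OC)cc1.[O:1]=[C:6]([OH:5])C`.

The forecaster pictured the carbonyl oxygen O5 pulling H3 off C3 while C8-O1 broke. Could that geometry be reached at all? It reasoned that the acetate on C8 and H3 on C3 lay on the same ring face, so that O5 should reach H3 without gross distortion. Which bond should give way more? The forecaster expected the carbon-oxygen bond at C8 to run ahead of the proton. The forecaster pictured a transition state like an ion pair, with a partly cationic C8 and an acetate-like fragment. It expected a long C8-O1 and a moderately stretched C3-H3.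

And how high should the barrier be? The forecaster argued that a secondary ester carbon should support positive charge. It reasoned that the isoxazole-bearing neighbour of C8, the ring oxygen beta to it and the hydroxyl on C3 would disfavour that charge. Those groups were expected to offset part of the benefit. The hydroxyl should also make H3 somewhat more acidic and give modest help.

Now turn to the calculation. The drawing shows a loss of acetic acid from an acetate. Here is what the drawing itself demands: O5-H3 forms, C8-O1 and C3-H3 break, C6-O5 turns into a single bond, O1-C6 becomes a double bond, and C8-C3 gains double-bond character.

Behind both energies and geometries stands a neural network potential named OrbMol v2. The potential was fitted to ωB97M-V with def2-TZVPD. The electronic energies were corrected by a small network trained on related steps at the potential's target DFT level. Numbers mean gas-phase electronic energy, measured from the minimum at the start of the path. For the balance of the step, you get an energy change of 2.8 kcal/mol, between the path's two minima, where the products remain together as one complex. What is the barrier? The calculation yields a 49.4 kcal/mol barrier, and the blind guess of 48.0 kcal/mol for the barrier came out 1.4 kcal/mol too low. A single starting conformer stands behind the barrier.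

What about the bond that breaks at C8? The optimised structures have C8-O1 at 1.44 Å at the reactant end of the path and C8-O1 measuring 1.95 Å at the saddle point. The guess of 2.10 Å for C8-O1 was 0.15 Å too long.

Look next at the bond that forms at O5. You find O5-H3 at 1.25 Å at the saddle and O5-H3 measuring 0.98 Å at the end of the path.

The Wiberg bond orders stem from GFN2-xTB. How far have the bonds around C6 changed? Here you read C6-O5 with a bond order of 1.40 at the saddle and O1-C6 with a bond order of 1.48. The ring carbons show C8-C3 with a bond order of 1.32. The three bonds that form or break appear as O5-H3 with a bond order of 0.42, C8-O1 with a bond order of 0.36 and C3-H3 with a bond order of 0.40.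

Finally, what of the bond that H3 leaves? The geometries give a C3-H3 separation of 1.09 Å at the start of the path and C3-H3 measuring 1.36 Å at the saddle point. The guess of 1.30 Å for C3-H3 was 0.06 Å too short. Zero-point energy is not part of the electronic energies, and a hydrogen moves in this step. Not drawn is a hydrogen bond at the saddle point and at the end, from H3 to a hydroxyl oxygen.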